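`[BH3-:8][NH3+:7].c1ccc(/[CH:3]=[N:2]/c2ccoc2)cc1>>[BH2:8][NH2:7].c1ccc([CH2:3][NH:2]c2ccoc2)cc1`

`[BH3-:8][NH3+:7].c1ccc(/[CH:3]=[N:2]/c2ncco2)cc1>>[BH2:8][NH2:7].c1ccc([CH2:3][NH:2]c2ncco2)cc1`

Each of the two reactions drawn here, read from left to right, is a transfer of two hydrogens from an amine borane to an imine.

The single change between the two structures is the ring on N2: the 3-furyl member carries a furan ring there, the oxazol-2-yl member an oxazole ring. Both rings have five atoms. In the 3-furyl member the ring holds one oxygen, and the ring carbon bonded to N2 has two carbon neighbours, one of them bonded to that oxygen. In the oxazol-2-yl member the ring holds one oxygen and one nitrogen, and the ring carbon bonded to N2 lies between those two.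

Everything else is shared. The amine borane is the same molecule in both: B8 carries three hydrogens, H8 among them, N7 carries three, H7 among them, and B8 is bonded to N7. In the imine, C3 carries one hydrogen and a phenyl ring and is double-bonded to N2.

H7 leaves N7 for N2 and H8 leaves B8 for C3: H7-N2 and H8-C3 form, H7-N7 and B8-H8 break, and C3-N2 drops to a single bond. The changed ring stands directly on N2, an atom that takes up a new bond, and one bond away from C3.

The products are the aminoborane, with two hydrogens each on B8 and N7, and a secondary amine in each member: N2 carries the former H7, the changed ring and C3, now a methylene carbon bearing the phenyl ring.

Both kinds of energy rest on the geometries computed at B3LYP-D3(BJ)/def2-SVP, and the harmonic frequencies are computed there too; all barriers here come from one level, B3LYP-D3(BJ)/def2-SVP, in the gas phase; both members' barriers are counted from the separated molecules; gaps of 1.0 kcal/mol or less are left uncalled; for the free energies every molecule counts as an ideal gas at 1 atm and 298.15 K; the free energy, unlike the electronic energy, counts that two separate molecules give up free motion to reach one saddle point.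

For the 3-furyl member the barrier in electronic energy is 5.5 kcal/mol, for the oxazol-2-yl member it is 3.3 kcal/mol, a gap of 2.2 kcal/mol with the oxazol-2-yl member as the lower.

The 3-furyl member comes to a barrier of 15.0 kcal/mol in free energy, the oxazol-2-yl member to one of 13.6 kcal/mol: the oxazol-2-yl member has the lower barrier, by 1.4 kcal/mol.

The 3-furyl member's barrier moves by +9.5 kcal/mol from electronic energy to free energy, the oxazol-2-yl member's by +10.3 kcal/mol; the gap, the oxazol-2-yl member's barrier less the 3-furyl member's, goes from -2.2 kcal/mol to -1.4 kcal/mol: a move of 0.8 kcal/mol.

Across 78 counted pairs of 80 reactions in this class, the sizes of the moves have these medians: 10.5 kcal/mol for a barrier, 0.6 kcal/mol for a gap; for eight of ten gaps the move is 1.1 kcal/mol or less; the order that is called in electronic energy, in 46 pairs, stands in free energy in 34, is turned round in none and is too close to call in 12; this pair is one of those counted.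

Where a further pair of the class comes in, the gap in electronic energy stands for the gap in free energy, give or take 1.1 kcal/mol in eight cases of ten; the barriers themselves move at least twice as far: 10.5 kcal/mol in the median against 0.6 kcal/mol; these numbers are on the change of the kind of energy alone, not on how true the harmonic treatment is.

For this pair the gap's move is 0.8 kcal/mol: within the 1.1 kcal/mol that covers eight cases of ten; the oxazol-2-yl member has the lower barrier in electronic energy and in free energy alike: the order holds.

How often such an estimate holds was counted on some computed cases of the class; for further cases it may hold less often.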